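`C[CH:8]=[CH2:10].COc1ccc([C:6](=[O:1])[O:4][OH:9])cc1>>C[C@H:8]1[CH2:10][O:9]1.COc1ccc([C:6]([OH:1])=[O:4])cc1`

`[CH2:10]=[CH2:8].COc1ccc([C:6](=[O:1])[O:4][OH:9])cc1>>[CH2:10]1[CH2:8][O:9]1.COc1ccc([C:6]([OH:1])=[O:4])cc1`

The pair shown is made of two reactions of a single class: from left to right as drawn, an epoxidation of an alkene by a peracid (the Prilezhaev reaction) each time.

Both members share the peracid `COc1ccc(C(=O)OO)cc1` on the left-hand side and the carboxylic acid `COc1ccc([C:6](=[O:4])[OH:1])cc1` on the right-hand side. Beside the peracid, the methyl member has the alkene propene, `C[CH:8]=[CH2:10]`, and the hydrogen member has the alkene ethene, `[CH2:10]=[CH2:8]`. The right-hand side of the methyl member holds the epoxide methyloxirane, `C[C@H:8]1[CH2:10][O:9]1`, and that of the hydrogen member holds the epoxide oxirane, `[CH2:10]1[CH2:8][O:9]1`. In the peracid, C6 carries O1 as a carbonyl oxygen and O4 as a single-bonded oxygen, and the chain runs on from O4 through O9 to H9. The bond changes are the same in both members. Three bonds are new on the right-hand side: C10-O9, C8-O9 and H9-O1. Two are gone: O9-O4 and O9-H9. C8, C10 and O9 make up a three-membered ring, so O9 belongs to the epoxide and H9 to the acid. The C10-C8 bond drops to a single bond, the C6-O1 bond drops to a single bond, and the O4-C6 bond rises to a double bond. The one changed group sits on C8: a methyl group in the methyl member, a hydrogen atom in the hydrogen member. C8 is itself an atom whose bonds change, so the group stands directly on a reacting atom, on an alkene carbon on the left-hand side and on a ring carbon of the epoxide on the right-hand side.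

One definition serves both members: right-hand side less left-hand side, taken between the separate, relaxed molecules of the two sides; the structures of reactants and products were optimised once, in the gas phase, and both media use them; the level B3LYP-D3(BJ)/def2-SVP and electronic energy are common to the four reaction energies; reaction energies are ranked with their signs, the more negative being the lower, and not ranked at 1.0 kcal/mol or less apart. In the gas phase, -48.3 kcal/mol is computed as the reaction energy of the methyl member, -46.5 kcal/mol as that of the hydrogen member; the methyl member's reaction energy is the lower of the two, by 1.8 kcal/mol. The reaction energies in a conductor-like polarizable continuum model of toluene are -50.0 kcal/mol (the methyl member) and -48.2 kcal/mol (the hydrogen member): the methyl member is lower in reaction energy by 1.8 kcal/mol. Subtracting the methyl member's reaction energy from the hydrogen member's gives the energy of a formal exchange: the hydrogen member's reaction forwards, the methyl member's backwards. The methyl member's reaction energy shifts by -1.7 kcal/mol between the gas phase and the conductor-like model of toluene; the hydrogen member's shifts by -1.7 kcal/mol: the difference stays at +1.8 kcal/mol, the same to the tenth. The count for this class covers 570 pairs built from 412 reactions: a pair's difference changes by a median of 0.2 kcal/mol, against 1.5 kcal/mol for a reaction energy alone, both as sizes; in eight pairs out of ten the change is 0.5 kcal/mol or less; 314 pairs can be ranked in the gas phase, and in the conductor-like model of toluene the ranking is unchanged in 302, reversed in none and lost, as too close, in 12; that count includes this pair. On a further pair from this class, no correction is applied: the difference in the gas phase is taken over in the conductor-like model of toluene, and eight times out of ten that misses by 0.5 kcal/mol or less; in 302 of the 314 ranked pairs the lower member stays the same; the 0.2 kcal/mol of a difference compares with 1.5 kcal/mol for a reaction energy on its own: at least double; the accuracy of the continuum model is not what these counts test. The rule holds exactly here: the difference is the same to the tenth at both settings; the ranking is the same both times: the methyl member lies lower in the gas phase and in the conductor-like model of toluene.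

How often such an estimate holds was counted on some computed cases of the class; for further cases it may hold less often.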